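In `CC(=O)O[C:1]1=[CH:4][O:6][C:8]1(C)C>>CC(=O)O[C:1]([CH:4]=[O:6])=[C:8](C)C` one bond has to break, O6-C8, and with that break the ring opens. No new pair of atoms gets joined; the remaining changes run along atoms that are already bonded. O6-C4 rises to a double bond, C1-C8 rises to a double bond, and C4-C1 drops to a single bond. The starting molecule is a small ring of four atoms, three carbons and one oxygen, with one carbon-carbon double bond inside it. That double bond joins C1 and C4. C4 carries one hydrogen and a single bond to the ring oxygen O6. C8 sits between O6 and C1, carries two methyl groups and has no hydrogen of its own. C1, the ring neighbour of C8, carries an acetate group, attached through its single-bonded oxygen. The product is an open chain. O6 is now the carbonyl oxygen of an aldehyde at C4, and C1 and C8 are the two ends of an alkene with four groups on it.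

Of this reaction's class 58 reactions are computed by us and summarised on a card (the numbers of one class's reactions, counted together); each is, as drawn, a four-electron ring opening of a 2H-oxete; all of them start from 2H-oxete, 3-methyl-2H-oxete, or a 2,2-dimethyl-2H-oxete with a group at position 3. The setting: electronic energy, ωB97M-V/def2-TZVP//B3LYP-D3(BJ)/def2-SVP, the gas phase; a barrier is measured from the minimum at the reactant end of the path. With 27.9 kcal/mol as their median, eight of ten of the card's barriers fall between 25.6 kcal/mol and 30.1 kcal/mol. On its own members, one left out at a time, the card's estimate errs by 1.4 kcal/mol on the mean and stays within two kcal/mol for 76% of them. The other members' median gives this reaction 28.0 kcal/mol. The barrier that the calculation finds for this reaction is 27.1 kcal/mol. Of the card's barriers eight in ten fill a range, and this one lies inside it. Estimate and calculation lie 0.9 kcal/mol apart, the estimate too high; on the mean the card errs by 1.4 kcal/mol, so this miss is the smaller. At the saddle point, for O6-C8 eight of ten of the card's reactions have 2.06 Å to 2.12 Å, the card estimates 2.09 Å, and the calculation gives 2.09 Å.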